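Question: for the cycloaddition `O=[N+]([O-])/[CH:3]=[CH:6]/[CH:5]=[CH2:2].N#C/[CH:8]=[CH:7]\C#N>>N#C[C@H:8]1[CH2:2][CH:5]=[CH:6][C@@H:3]([N+](=O)[O-])[C@H:7]1C#N`, how high is the barrier, how long are the two forming bonds at the transition state, and where along the way does that transition state lie?

On seeing the structures, the forecaster thought of a cycloaddition in which a four-carbon chain and a two-carbon unit would join at both ends at once. As drawn, C2-C8 forms and C3-C7 forms, and a ring of six carbons results. In the same step C5-C6 rises to a double bond. C2-C5 drops to a single bond. C6-C3 drops to a single bond, and C8-C7 drops to a single bond. The nitro group stands on C3, while C7 and C8 each carry a cyano group.

The forecaster reasoned that both molecules would be poor in electrons, so that the usual pairing of a giver with a taker should be largely missing. It reasoned that the climb should therefore be high for a reaction of this type. The forecaster argued that joining two free molecules into one ordered ring should raise the cost in free energy further. The forecaster judged that the carbon bearing the nitro group would be the weaker end for bond making, so that the bond at the unsubstituted end should be the shorter of the two at the top of the climb. Weighing a chain that would already be bent out of shape against new bonds that would still be long, the forecaster concluded that the transition state should be central.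

Now to the calculation, beginning with names: partner A is `[CH2:2]=[CH:5]/[CH:6]=[CH:3]/[N+](=O)[O-]`, which bears C2, C3, C5 and C6, and partner B is `N#C/[CH:8]=[CH:7]\C#N`, which bears C7 and C8. The reacting atoms form a ring of six atoms at the endo transition state, and the path has a single stage. For the unsubstituted carbon C2 the optimised structure has a C2-C8 distance of 2.20 Å at the transition state. The forecast of 2.12 Å for C2-C8 is 0.08 Å shorter than the calculated value and counts as a hit. For the carbon that carries the nitro group it has a C3-C7 distance of 2.28 Å. On this second contact, the forecast of 2.50 Å for C3-C7 is 0.22 Å longer than the calculated value.

How far have the bonds come? For the words used next, by bond order is meant the Wiberg bond order in the IAO basis, by charge the IAO charge, at B3LYP-D3(BJ)/def2-SVP. In these terms C2-C8 has covered 38% of the way to its product bond order at the transition state, and C3-C7 has covered 33% of the way to its product bond order. As the calculation has it, on average the two forming bonds stand at 36% of their change in bond order. Concerning the place of the saddle point on the way, the blind forecast that the transition state would be central does not hold: this is an early transition state.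

The energy remains. As a convention, unless something else is named, an energy here is a free energy (low modes after Grimme, 1 M) at ωB97M-V/def2-TZVP on geometries from B3LYP-D3(BJ)/def2-SVP in the gas phase, and a barrier is counted from the separated molecules. The cost of shaping the two molecules is split as follows: the 20.4 kcal/mol of electronic energy to distort partner A, the 10.9 kcal/mol of electronic energy to distort partner B and the electronic interaction energy of -17.0 kcal/mol between them add up to the barrier of 14.3 kcal/mol in electronic energy above the separated molecules at B3LYP-D3(BJ)/def2-SVP in the gas phase. The quantity asked for comes out as a 33.6 kcal/mol barrier in free energy (low modes after Grimme, 1 M) above the separated molecules at ωB97M-V/def2-TZVP//B3LYP-D3(BJ)/def2-SVP in the gas phase. The blind forecast of 33.0 kcal/mol for the barrier in free energy (low modes after Grimme, 1 M) above the separated molecules at ωB97M-V/def2-TZVP//B3LYP-D3(BJ)/def2-SVP in the gas phase lies 0.6 kcal/mol under the calculated value and counts as a hit.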